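I start with what is drawn. The reactant is `C[Si](C)(C)O[C:8]([O:4][CH2:2][CH:5]=[CH2:1])=[CH2:7]`. C8 carries three things: the methylene end C7 by a double bond, the oxygen O4, and a second oxygen that bears the trimethylsilyl group. O4 is tied to the methylene C2. C2 is tied to C5, and C5 holds the terminal methylene C1 by a double bond. Both carbon termini, C7 and C1, carry only hydrogens. The silyloxy group sits on C8 and is not one of the reacting atoms.

Now the product, `C[Si](C)(C)O[C:8](=[O:4])[CH2:7][CH2:1][CH:5]=[CH2:2]`. I compare bond by bond. C7-C1 forms. O4-C2 breaks. C8-O4 rises to a double bond. C2-C5 rises to a double bond. C7-C8 drops to a single bond. C5-C1 drops to a single bond. I commit to that list.

Where is the fork? Both paths change the very same bonds and end at the same silyl ester. The reacting atoms form a ring of six atoms at the transition state. That ring can be a chair or a boat. These are the two names I will use: the chair path and the boat path.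

What would one expect from the structures alone? The forecaster reasoned that the bare termini leave only the intrinsic preference of the six-atom array to tell the two shapes apart. It reasoned that the chair should let the orbitals at the two carbon termini meet in a staggered way, while the boat would force them into an eclipsed arrangement. It thought that the boat would also bring the two developing double bonds closer, with an unfavourable contact between the oxygen lone pairs and the pi system. The forecaster judged that the silyloxy group, standing outside the ring, should leave the ordering alone, though it might trim the gap. The forecaster expected that the chair path would have the lower barrier, and that the gap would be smaller than in substituted cases.

I need a convention before any energy: energies are given in electronic energy at ωB97M-V/def2-TZVP//B3LYP-D3(BJ)/def2-SVP in the gas phase, unless something else is named, and a barrier is counted from the reactant at its lowest located minimum. On the ordering, the blind forecast that the chair path would have the lower barrier holds: the barrier in electronic energy above the reactant at its lowest located minimum at ωB97M-V/def2-TZVP//B3LYP-D3(BJ)/def2-SVP in the gas phase on the chair path, 25.2 kcal/mol, is lower than that on the boat path, 28.1 kcal/mol. Next I ask for the distance between the two barriers, and the barrier in electronic energy above the reactant at its lowest located minimum at ωB97M-V/def2-TZVP//B3LYP-D3(BJ)/def2-SVP in the gas phase of the boat path lies 2.9 kcal/mol above that of the chair path. The blind forecast of 4.5 kcal/mol for the gap by which the chair path would lie below the other, both barriers taken in electronic energy above the reactant at its lowest located minimum at ωB97M-V/def2-TZVP//B3LYP-D3(BJ)/def2-SVP in the gas phase, came out 1.6 kcal/mol too large, which counts as a hit. The verdict of the calculation is that the chair path is favoured over the boat path, of the paths computed.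

Do the two ends of the reaction differ between the paths? On that point the reaction energy in electronic energy between the separate, relaxed molecules of the two sides at ωB97M-V/def2-TZVP//B3LYP-D3(BJ)/def2-SVP in the gas phase on the chair path, -34.1 kcal/mol, and that on the boat path, -33.7 kcal/mol, are about the same.

Now I look inside the two transition states. One definition: bond orders are Wiberg bond orders in the IAO basis, at B3LYP-D3(BJ)/def2-SVP. I ask where each saddle point stands along its path, and the transition state is early in both paths. Then the two bonds that are made and unmade. In the chair, at the chair transition state, C7-C1 is less advanced than O4-C2. In the boat, at the boat transition state, O4-C2 is further along than C7-C1. Set side by side, the two paths are about the same in the mean share of their change in bond order that the two forming and breaking bonds have made, the share of its change in bond order that C7-C1 has made and the share of its change in bond order that O4-C2 has made, all at the transition state. What differs is how evenly all six bonds change: the synchronicity at the chair transition state, 0.74, is larger than that at the boat transition state, 0.67.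

One check remains, the barriers at the level of the geometries themselves. There, the barrier in electronic energy above the reactant at its lowest located minimum at B3LYP-D3(BJ)/def2-SVP in the gas phase on the boat path, 23.1 kcal/mol, is higher than that on the chair path, 21.1 kcal/mol.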